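In `CCC[C:3]1=[CH:7][C:8](=O)[C@H:5]1OC` the one bond that has to break is C8-C5, and the drawn reaction shows no new pair of bonded atoms. The bonds that stay in place are reorganised instead. For the E-alkene the reaction as drawn is `CCC[C:3]1=[CH:7][C:8](=O)[C@H:5]1OC>>CCC/[C:3]([CH:7]=[C:8]=O)=[CH:5]\OC`. C7-C3 drops to a single bond. C8-C7 rises to a double bond, and C3-C5 rises to a double bond as well.

The starting structure is a four-membered ring. Going round it one meets C3, which carries the propyl chain, then C7, which carries a hydrogen, then the carbonyl carbon C8, and then C5, which carries the methoxy group and a hydrogen and is joined back to C3. With C8-C5 broken the ring is open, and the oxygen, C8 and C7 form a ketene unit. C3 keeps its propyl chain. C5 keeps its methoxy group and its hydrogen, and it ends as an alkene carbon. The stereocentre drawn at C5 in the reactant is gone in the product.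

The fork lies in the alkene that appears. One product is `CCC/[C:3]([CH:7]=[C:8]=O)=[CH:5]\OC`, the E-alkene, and the other is `CCC/[C:3]([CH:7]=[C:8]=O)=[CH:5]/OC`, the Z-alkene. Read atom by atom, the two products have the same connections. They differ in the arrangement about C3-C5 alone, and the two paths go by these names. Both start from the same structure and both break C8-C5.

Several things are open. How far along is each path at its transition state? How high is each barrier, and does the name of the alkene leave a mark on it? Do the two products differ in energy? And what differs in the charges at the two transition states?

Wherever bonding and charge come up below, the bond orders are of Wiberg's kind, in the IAO basis and the charges are IAO charges, at B3LYP-D3(BJ)/def2-SVP. Following each path from the ring to its saddle point, the calculation finds that the transition state is central in both paths.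

Now the heights of the two saddle points. The level is ωB97M-V/def2-TZVP//B3LYP-D3(BJ)/def2-SVP in the gas phase, the energies are given in electronic energy and a barrier is counted from the reactant at its lowest located minimum, unless something else is named. In the calculation, from the E-alkene path to the Z-alkene path the barrier in electronic energy above the reactant at its lowest located minimum at ωB97M-V/def2-TZVP//B3LYP-D3(BJ)/def2-SVP in the gas phase goes up by 13.0 kcal/mol, from 25.5 kcal/mol to 38.5 kcal/mol. With these two barriers in hand, the E-alkene path is favoured over the Z-alkene path, of the paths computed.

The far ends of the two paths come next, one reactant and two products. Set side by side, the reaction energy in electronic energy between the reactant and the product, each at its lowest located minimum at ωB97M-V/def2-TZVP//B3LYP-D3(BJ)/def2-SVP in the gas phase on the E-alkene path, -0.8 kcal/mol, is higher than that on the Z-alkene path, -2.8 kcal/mol. The calculation holds a second pair of barriers as well, and the barrier in electronic energy above the reactant at its lowest located minimum at B3LYP-D3(BJ)/def2-SVP in the gas phase on the E-alkene path, 22.3 kcal/mol, is lower than that on the Z-alkene path, 36.4 kcal/mol.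

What remains open is how the two transition states differ. C8 and C5 are the two atoms of the bond that is breaking, and each can be taken in turn. C5 is the carbon that carries the methoxy group. At this atom, the charge on C5 at the E-alkene transition state, -0.02 e, and that at the Z-alkene transition state, -0.04 e, are about the same. C8 is the carbonyl carbon, and it stays bonded to the oxygen throughout. At this atom, the charge on C8 at the Z-alkene transition state, 0.41 e, is more positive than that at the E-alkene transition state, 0.35 e.

Does the charge on C8 at the transition state go along with the barrier here?

In this pair the lower barrier in electronic energy above the reactant at its lowest located minimum at ωB97M-V/def2-TZVP//B3LYP-D3(BJ)/def2-SVP in the gas phase goes with the less positive charge on C8 at the transition state.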